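In `C/[N+:7]([CH2-:6])=[CH:1]\C#N.C[C:8]#[C:5]C=O>>C[N:7]1[CH2:6][C:8](C)=[C:5](C=O)[C@@H:1]1C#N`, the azomethine ylide carries a cyano group and a hydrogen on C1 and a methyl group on N7; its other end, C6, is a methylene carbon with the formal negative charge, and N7 has the formal positive charge. The alkyne is a chain of four carbons, with a methyl group on C8 and an aldehyde group on C5. As drawn, from left to right, this step is a 1,3-dipolar cycloaddition of an azomethine ylide to an alkyne. Two new bonds stand on the product side: C1-C5 joins the cyano-bearing carbon of the ylide to the aldehyde-bearing carbon of the alkyne, and C6-C8 joins the methylene end to the methyl-bearing carbon of the alkyne. No link between two atoms is gone from the drawing. The triple bond C5-C8 is drawn as a double bond in the product, and the double bond from N7 to the cyano-bearing carbon is drawn as a single bond. The product is a neutral molecule with a five-membered ring of N7, C6, C8, C5 and C1. In that ring, C1 has four different neighbours and is a stereocentre, drawn in one configuration. Electronic energies in the gas phase are used throughout; reaction energies are differences between the separate, relaxed molecules of the two sides; one set of geometries, optimised at B3LYP-D3(BJ)/def2-SVP, serves both levels. The reaction energy of this step is -74.9 kcal/mol at M06-2X/def2-TZVP, -80.8 kcal/mol at ωB97M-V/def2-TZVP; the shift is -5.9 kcal/mol. For this class (482 counted steps), the median shift is -5.5 kcal/mol, with eight of ten between -6.7 kcal/mol and -4.3 kcal/mol; among those counted, this step lies inside that span. On a further step of the class, take 5.5 kcal/mol off its reaction energy at M06-2X/def2-TZVP to estimate the one at ωB97M-V/def2-TZVP, with a margin of 1.2 kcal/mol, that span's farthest reach from its median; it is the shift's spread that the margin measures: how near either level comes to the true value is another matter. For this step the rule yields -74.9 kcal/mol less 5.5 kcal/mol, that is -80.4 kcal/mol; the calculation at ωB97M-V/def2-TZVP has -80.8 kcal/mol, a gap of 0.4 kcal/mol, inside the margin.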